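Let us start with what is drawn on the board. The diene is `Br/[CH:1]=[CH:4]/[CH:6]=[CH2:9]`: four carbons in a row, C1, C4, C6 and C9, with a bromine on the terminal carbon C1 and nothing but hydrogens on the other terminus, C9. The dienophile is `N#C/[CH:2]=[CH:3]/Cl`: a trans alkene with the cyano group on C2 and the chlorine on C3. Each end of the alkene therefore carries one group, and only one end of the diene does.

Now the fork. In the two ortho paths the new bonds are C9-C3 and C1-C2, which puts the bromine-bearing carbon next to the cyano-bearing one in the ring. In the two meta paths the new bonds are C9-C2 and C1-C3, and the two halogen-bearing carbons become neighbours. In every path C9-C6 and C4-C1 drop to single bonds, C6-C4 rises to a double bond, and the alkene bond between C2 and C3 drops to a single bond. Each pairing comes in an exo and an endo form, which gives us four cyclohexene products: `N#C[C@H]1[C@H](Cl)CC=C[C@@H]1Br` for exo ortho, `N#C[C@@H]1[C@H](Br)C=CC[C@H]1Cl` for endo ortho, `N#C[C@@H]1CC=C[C@@H](Br)[C@H]1Cl` for exo meta and `N#C[C@H]1CC=C[C@@H](Br)[C@@H]1Cl` for endo meta. In all four the reacting atoms form a ring of six atoms at the transition state.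

What would one say from the structures alone? The forecaster reasoned that the cyano group polarises the alkene and leaves C3 as its electron-poor end. It thought that the bromine would feed electron density toward the remote terminus C9. Pairing C9 with C3 should then put both ortho barriers under both meta barriers, and the forecaster argued that joining the two halogen-bearing carbons directly would add a further penalty to the meta paths. Within each pairing the endo form was expected to have the slightly smaller barrier. The barriers should thus rise from endo ortho through exo ortho and endo meta to exo meta.

Before any energy goes on the board, our convention: unless something else is named, an energy here is an electronic energy at ωB97M-V/def2-TZVP on geometries from B3LYP-D3(BJ)/def2-SVP in the gas phase, and a barrier is counted from the separated molecules. On the ranking, the blind forecast that the barriers would rise in the order the endo ortho path, the exo ortho path, the endo meta path and the exo meta path stays open: the calculation does not settle it: in rising order of the barrier in electronic energy above the separated molecules at ωB97M-V/def2-TZVP//B3LYP-D3(BJ)/def2-SVP in the gas phase: the exo meta path, 20.0 kcal/mol, and the exo ortho path, 20.1 kcal/mol, and the endo meta path, 20.3 kcal/mol, and the endo ortho path, 20.3 kcal/mol, about the same.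

We turn to the transition states themselves, and a word on the bookkeeping: the charges are IAO charges and the bond orders are of Wiberg's kind, in the IAO basis, at B3LYP-D3(BJ)/def2-SVP. As for their position, the transition state is early in all four paths. We take the exo ortho path and look at its two new bonds: C9-C3 stands at 43% of its change in bond order at the transition state of the exo ortho path, and C1-C2 stands at 28% of its change in bond order. In its endo partner, C9-C3 stands at 41% of its change in bond order at the transition state of the endo ortho path, and C1-C2 stands at 30% of its change in bond order. Then the meta pair. For exo meta, C9-C2 stands at 34% of its change in bond order at the transition state of the exo meta path, and C1-C3 stands at 38% of its change in bond order; the calculation's reading is that C1-C3 and C9-C2 are about equally far along at the transition state of the exo meta path. For endo meta, at the transition state of the endo meta path, C9-C2 and C1-C3 are about equally far along.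

How do the products compare? The four reaction energies come out, in rising order of the reaction energy in electronic energy between the separate, relaxed molecules of the two sides at ωB97M-V/def2-TZVP//B3LYP-D3(BJ)/def2-SVP in the gas phase: the exo meta path, -47.8 kcal/mol, and the endo ortho path, -47.7 kcal/mol, and the exo ortho path, -47.5 kcal/mol, and the endo meta path, -47.3 kcal/mol, about the same.

That leaves the barriers across the whole set, where we find a range of 0.3 kcal/mol between the lowest and the highest value of the barrier in electronic energy above the separated molecules at ωB97M-V/def2-TZVP//B3LYP-D3(BJ)/def2-SVP in the gas phase in the series. For the two exo paths, the barrier in electronic energy above the separated molecules at ωB97M-V/def2-TZVP//B3LYP-D3(BJ)/def2-SVP in the gas phase of the exo meta path and that of the exo ortho path lie 0.1 kcal/mol apart, which counts as about the same. Our last line on the board: the exo meta path and the exo ortho path lie too close to name a winner.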